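What becomes of this ring when it opens, and how high is the barrier?

Take the drawing as it stands, reading from left to right: `Fc1c(F)c(F)c([C@H:5]2[CH2:7][CH:8]=[N:4]2)c(F)c1F>>Fc1c(F)c(F)c(/[CH:5]=[N:4]/[CH:8]=[CH2:7])c(F)c1F`. As drawn, from left to right, this step is a four-electron ring opening of a 1-azetine.

Let us go round the ring on the left, one atom at a time. It has four atoms, C5, C7, C8 and N4, and N4 closes it back onto C5. C5 carries the one substituent of the ring, a pentafluorophenyl group, along with one hydrogen. That gives C5 four different partners, and the drawing fixes its configuration. Both carbons of the fluorinated ring next to the one attached to C5 bear fluorine, so fluorine atoms stand close to C5 on either side. C7, the neighbour of C5, is a plain methylene carbon with two hydrogens. C8 bears one hydrogen and is double-bonded to N4. N4 bears neither hydrogen nor substituent, and its two bonds in the ring are the double bond to C8 and the single bond to C5. No atom on either side of the drawing has a formal charge.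

Now compare the two sides. Four bonds change. C7-C5 breaks, and that is the one bond lost outright. C7-C8 rises to a double bond, N4-C5 rises to a double bond, and C8-N4 drops to a single bond. Every hydrogen and every fluorine keeps its atom. What is new in the product is an open chain with two double bonds, linked through N4. C5 is now an imine carbon, no longer a stereocentre, and the E arrangement is drawn across its double bond. C7 is now a terminal methylene end.

Counted from the reactant at its lowest located minimum; in this class one molecule passes through the saddle point; all at B3LYP-D3(BJ)/def2-SVP in the gas phase, the geometries and harmonic frequencies too. The energy that vibrations keep at absolute zero, the zero-point energy, differs between starting point and saddle point: that difference is added. The barrier goes from 28.5 kcal/mol in electronic energy to 26.8 kcal/mol with zero-point energy: by -1.7 kcal/mol. Over 329 counted reactions of the class: a median of -1.8 kcal/mol, -2.1 kcal/mol to -1.5 kcal/mol for four in five. For a further reaction of the class: its electronic barrier less 1.8 kcal/mol, margin 0.3 kcal/mol: enough in at least four of five counted reactions. Here: 26.7 kcal/mol with the median correction, 26.8 kcal/mol by the calculation: 0.1 kcal/mol apart, inside the margin.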